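I start from the drawing: `Br[c:4]1o[cH:6][cH:2][cH:9]1.Fc1cc(F)cc([CH:7]=[O:3])c1>>Fc1cc(F)cc([C@H:7]2[C@@:4]3(Br)O[C@H:6]([CH:2]=[CH:9]3)[O:3]2)c1`. Bromine sits on C4, a ring carbon next to the furan oxygen. C6 stands on the other side of that oxygen and carries hydrogen. C7 is the aldehyde carbon. It bears the difluorophenyl ring, and O3 is double-bonded to it. Two bonds must form, C4-C7 and C6-O3. C7-O3 drops to a single bond. C4-C9 and C2-C6 drop to single bonds, and C9-C2 rises to a double bond. The transition state has the reacting atoms in a ring of six atoms, exo. As drawn, from left to right, this step is a hetero-Diels-Alder reaction of a diene with a heterodienophile.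

What would all this cost? From the structures alone one would expect a costly step. The forecaster reasoned that the furan ring would spend its delocalization once C4 and C6 pyramidalized. It judged the carbonyl a reluctant partner, with a strong carbon-oxygen pi bond. The forecaster expected a high barrier from this. It also reasoned that the new sigma bonds would do little to repay the lost delocalization and the lost carbonyl pi bond. The forecaster concluded that the reaction would be roughly thermoneutral to uphill.

I need a setting before any energy. The setting, unless another is named: electronic energy, ωB97M-V/def2-TZVP//B3LYP-D3(BJ)/def2-SVP, the gas phase, with a barrier measured from the separated molecules. How high is the saddle point? The calculation gives a barrier of 23.7 kcal/mol above the separated molecules, in electronic energy at ωB97M-V/def2-TZVP//B3LYP-D3(BJ)/def2-SVP in the gas phase. The blind forecast of 32.0 kcal/mol for the barrier in electronic energy above the separated molecules at ωB97M-V/def2-TZVP//B3LYP-D3(BJ)/def2-SVP in the gas phase was 8.3 kcal/mol too high.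

The zero is a choice too. The two partners can also sit together as a complex. That start gives a barrier of 29.1 kcal/mol above the complex of the two partners, in electronic energy at ωB97M-V/def2-TZVP//B3LYP-D3(BJ)/def2-SVP in the gas phase. I check the gap between the two zeros: counted from the complex of the two partners the barrier in electronic energy at B3LYP-D3(BJ)/def2-SVP in the gas phase is 7.5 kcal/mol higher than counted from the separated molecules. The depth of the complex is no sharp number here: in a double-zeta basis close partners borrow each other's basis functions, and that lowers both the complex and the transition state by a few kcal/mol against the separated molecules.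

Now I keep the structures and change only the level. One set of structures, the saddle point and the minima on both sides as optimised at B3LYP-D3(BJ)/def2-SVP, gives a barrier in electronic energy above the separated molecules in the gas phase of 23.0 kcal/mol at B3LYP-D3(BJ)/def2-SVP, 26.3 kcal/mol at B3LYP-D3(BJ)/def2-TZVP, 24.6 kcal/mol at ωB97X-D/def2-SVP, 27.8 kcal/mol at ωB97X-D/def2-TZVP and 23.7 kcal/mol at ωB97M-V/def2-TZVP. I start with the basis set: in electronic energy in the gas phase, the change from B3LYP-D3(BJ)/def2-SVP to B3LYP-D3(BJ)/def2-TZVP//B3LYP-D3(BJ)/def2-SVP raises the barrier, counted from the separated molecules, by 3.3 kcal/mol. I swap the functional next: in electronic energy in the gas phase, the change from B3LYP-D3(BJ)/def2-SVP to ωB97X-D/def2-SVP//B3LYP-D3(BJ)/def2-SVP raises the barrier, counted from the separated molecules, by 1.6 kcal/mol. I swap both: in electronic energy in the gas phase, the change from B3LYP-D3(BJ)/def2-SVP to ωB97X-D/def2-TZVP//B3LYP-D3(BJ)/def2-SVP raises the barrier, counted from the separated molecules, by 4.8 kcal/mol.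

Where does the step lead? I get a reaction energy of 14.1 kcal/mol between the minima at the two ends of the path, in electronic energy at B3LYP-D3(BJ)/def2-SVP in the gas phase. I find a reaction energy of 6.4 kcal/mol between the minima at the two ends of the path, in electronic energy at ωB97M-V/def2-TZVP//B3LYP-D3(BJ)/def2-SVP in the gas phase. The step ends with a reaction energy of 1.0 kcal/mol between the separate, relaxed molecules of the two sides, in electronic energy at ωB97M-V/def2-TZVP//B3LYP-D3(BJ)/def2-SVP in the gas phase. The blind forecast of 6.0 kcal/mol for the reaction energy in electronic energy between the separate, relaxed molecules of the two sides at ωB97M-V/def2-TZVP//B3LYP-D3(BJ)/def2-SVP in the gas phase was 5.0 kcal/mol too high.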